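`O=C[C@H]1[C@H](c2ccco2)[C@H:7]2[C:3](=O)[O:1][C@@H:2]1[CH:8]=[CH:5]2`

In the bicyclic reactant, C7 carries the ester carbon C3 and stands next to the ring carbon that bears the furan ring. C2 carries the ring oxygen O1 and stands next to the ring carbon that bears the aldehyde group. C2 and C7 are also joined through the two-carbon bridge of C8 and C5, which holds the double bond C5-C8. The step as drawn is `O=C[C@H]1[C@H](c2ccco2)[C@H:7]2[C:3](=O)[O:1][C@@H:2]1[CH:8]=[CH:5]2>>O=[C:3]=[O:1].O=C[C@H]1[C@H](c2ccco2)[CH:7]=[CH:5][CH:8]=[CH:2]1`. The step drawn here, read from left to right, is a retro-Diels-Alder loss of carbon dioxide from the bicyclic adduct of a 2-pyrone and an alkene. In the drawing, C7-C3 and C2-O1 break. C7-C5 and C8-C2 rise to a double bond, C5-C8 drops to a single bond, and O1-C3 rises to a double bond, so the six-membered carbocycle ends as a cyclohexadiene beside a molecule of carbon dioxide.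

From these structures one would expect electrons to move in one cyclic array as the two bonds lengthen. The forecaster reasoned that the aldehyde and furan groups would act as spectators and should change the barrier only slightly. The forecaster reasoned that release of the bicyclic skeleton and the stability of linear carbon dioxide would drive the step downhill. The forecaster judged that a cyclohexadiene as product would keep that gain in bounds.

How high is the climb? What follows is electronic energy at ωB97M-V/def2-TZVP on geometries from B3LYP-D3(BJ)/def2-SVP in the gas phase, with each barrier counted from the reactant at its lowest located minimum, wherever nothing else is named. The calculation gives a 39.2 kcal/mol barrier at ωB97M-V/def2-TZVP//B3LYP-D3(BJ)/def2-SVP in the gas phase, in electronic energy, above the reactant at its lowest located minimum. The blind forecast of 32.0 kcal/mol for the barrier in electronic energy above the reactant at its lowest located minimum at ωB97M-V/def2-TZVP//B3LYP-D3(BJ)/def2-SVP in the gas phase proved 7.2 kcal/mol too low.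

That number is a bare electronic energy, and other kinds of energy can be read at the same saddle point. One kind on stands a 36.6 kcal/mol barrier at ωB97M-V/def2-TZVP//B3LYP-D3(BJ)/def2-SVP in the gas phase, in electronic energy with zero-point energy, above the reactant at its lowest located minimum. The enthalpy of activation is the difference in enthalpy between the saddle point and the reactant. For this quantity the saddle point shows a 36.9 kcal/mol barrier at ωB97M-V/def2-TZVP//B3LYP-D3(BJ)/def2-SVP in the gas phase, in enthalpy, above the reactant at its lowest located minimum. The next entry is a 36.5 kcal/mol barrier at ωB97M-V/def2-TZVP//B3LYP-D3(BJ)/def2-SVP in the gas phase, in free energy (harmonic, 1 atm), above the reactant at its lowest located minimum. A change of standard state yields a 36.5 kcal/mol barrier at ωB97M-V/def2-TZVP//B3LYP-D3(BJ)/def2-SVP in the gas phase, in free energy (harmonic, 1 M), above the reactant at its lowest located minimum. The treatment of the low modes brings a 36.4 kcal/mol barrier at ωB97M-V/def2-TZVP//B3LYP-D3(BJ)/def2-SVP in the gas phase, in free energy (low modes after Grimme, 1 atm), above the reactant at its lowest located minimum. Its counterpart in the other standard state is a 36.4 kcal/mol barrier at ωB97M-V/def2-TZVP//B3LYP-D3(BJ)/def2-SVP in the gas phase, in free energy (low modes after Grimme, 1 M), above the reactant at its lowest located minimum.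

The geometries can stay fixed while the method for the energy changes. One set of structures, the saddle point and the minima on both sides as optimised at B3LYP-D3(BJ)/def2-SVP, gives a barrier in electronic energy above the reactant at its lowest located minimum in the gas phase of 32.4 kcal/mol at B3LYP-D3(BJ)/def2-SVP, 32.6 kcal/mol at B3LYP/6-31G(d), 37.6 kcal/mol at PBE0-D3(BJ)/def2-SVP and 39.2 kcal/mol at ωB97M-V/def2-TZVP. Taking the shifts in turn, set against B3LYP-D3(BJ)/def2-SVP, B3LYP/6-31G(d)//B3LYP-D3(BJ)/def2-SVP moves the barrier, counted from the reactant at its lowest located minimum, by 0.2 kcal/mol: the two values count as about the same; both barriers are in electronic energy in the gas phase. In the same comparison, set against B3LYP-D3(BJ)/def2-SVP, PBE0-D3(BJ)/def2-SVP//B3LYP-D3(BJ)/def2-SVP raises the barrier, counted from the reactant at its lowest located minimum, by 5.2 kcal/mol; both barriers are in electronic energy in the gas phase.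

Continuum media come last. The barrier, counted from the reactant at its lowest located minimum, falls by 3.1 kcal/mol on the way from the gas phase into a conductor-like polarizable continuum model of acetonitrile, at B3LYP-D3(BJ)/def2-SVP, in electronic energy, and the barrier, counted from the reactant at its lowest located minimum, falls by 3.0 kcal/mol on the way from the gas phase into the SMD (solvation model based on density) continuum model of acetonitrile, at B3LYP-D3(BJ)/def2-SVP, in electronic energy. With the second solvent, the barrier, counted from the reactant at its lowest located minimum, falls by 1.5 kcal/mol on the way from the gas phase into a conductor-like polarizable continuum model of toluene, at B3LYP-D3(BJ)/def2-SVP, in electronic energy, and the barrier, counted from the reactant at its lowest located minimum, falls by 1.3 kcal/mol on the way from the gas phase into the SMD (solvation model based on density) continuum model of toluene, at B3LYP-D3(BJ)/def2-SVP, in electronic energy.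

Where does the step lead? The path closes with a -6.3 kcal/mol reaction energy at ωB97M-V/def2-TZVP//B3LYP-D3(BJ)/def2-SVP in the gas phase, in electronic energy, between the minima at the two ends of the path. Another level gives a -9.5 kcal/mol reaction energy at B3LYP-D3(BJ)/def2-SVP in the gas phase, in electronic energy, between the minima at the two ends of the path. The last figure is a -3.1 kcal/mol reaction energy at ωB97M-V/def2-TZVP//B3LYP-D3(BJ)/def2-SVP in the gas phase, in electronic energy, between the separate, relaxed molecules of the two sides. The blind forecast of -15.0 kcal/mol for the reaction energy in electronic energy between the separate, relaxed molecules of the two sides at ωB97M-V/def2-TZVP//B3LYP-D3(BJ)/def2-SVP in the gas phase proved 11.9 kcal/mol too low.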